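`C[C:5]#[CH:7].COc1ccc([S:9][OH:2])cc1>>COc1ccc([S@@:9]([C:5](C)=[CH2:7])=[O:2])cc1`

`C[C:5]#[CH:7].c1cc([S:9][OH:2])ccn1>>C[C:5](=[CH2:7])[S@:9](c1ccncc1)=[O:2]`

The two reactions drawn here belong to one class: read from left to right, each is a syn addition of a sulfenic acid to an alkyne over five centres, giving the vinyl sulfoxide.

The single change between the two structures is the group on S9: an aromatic ring bearing a methoxy group in the 4-methoxyphenyl member, and a pyridine ring in the 4-pyridyl member. That group is bonded directly to S9, an atom that takes on a new bond in both reactions. The methoxy group and the ring nitrogen stand away from the reacting atoms, each at the ring position para to the carbon that bears S9. All other atoms are common to the two members.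

In each member, one molecule is propyne, whose terminal carbon C7 carries a hydrogen and whose internal carbon C5 carries the methyl group, with C7-C5 drawn as a triple bond. The other molecule is a sulfenic acid, in which S9 holds the ring and a hydroxyl group made up of O2 and H2. Two bonds form, C7-H2 and C5-S9, and one breaks, O2-H2. O2 remains bonded to S9, and that bond goes from single to double as drawn. The products are vinyl sulfoxides: S9 holds the ring, O2 and C5, and C5 bears the methyl group and a drawn double bond to C7, a terminal methylene carbon that now carries the former H2.

Which barrier is the lower is said only for gaps over 1.0 kcal/mol; the two barriers have the same kind of zero: the separated molecules; both kinds of energy are computed on one set of geometries, optimised at B3LYP-D3(BJ)/def2-SVP, with the harmonic frequencies from there; all barriers here come from one level, B3LYP-D3(BJ)/def2-SVP, in the gas phase; 298.15 K and 1 atm, ideal gas, are the conditions of the free energies; two freely moving molecules have become one body at the saddle point, which trades translation and rotation for vibration, and the free energy counts this trade where the electronic energy does not.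

In electronic energy, the 4-methoxyphenyl member has a barrier of 6.6 kcal/mol and the 4-pyridyl member one of 7.8 kcal/mol; the 4-methoxyphenyl member's is the lower by 1.2 kcal/mol.

The 4-methoxyphenyl member's barrier stands at 16.6 kcal/mol and the 4-pyridyl member's at 17.5 kcal/mol in free energy, a gap of 0.9 kcal/mol: too close to call.

From electronic energy to free energy the 4-methoxyphenyl member's barrier moves by +10.0 kcal/mol and the 4-pyridyl member's by +9.7 kcal/mol; the gap between the two, counted as the 4-pyridyl member's barrier less the 4-methoxyphenyl member's, changes from +1.2 kcal/mol to +0.9 kcal/mol, by 0.3 kcal/mol.

Taking the counted pairs of the class together, 212 pairs of 169 reactions, by size, the median move is 10.8 kcal/mol for a barrier and 0.3 kcal/mol for a gap, and eight gaps of ten move by 0.7 kcal/mol or less; 99 of the pairs have a gap that is called in electronic energy: in free energy the order is kept in 86 of these, turned round in none and too close to call in 13; this pair is among those counted.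

If a further pair of this class is in question, carry the gap over from electronic energy to free energy unchanged and allow 0.7 kcal/mol, which covers eight cases of ten; a barrier by itself moves by 10.8 kcal/mol in the median, at least twice as far as a gap (0.3 kcal/mol); how true the harmonic treatment is lies outside these numbers.

With 0.3 kcal/mol, the move of this pair's gap lies within the allowance of 0.7 kcal/mol; and the order that is called in electronic energy cannot be called in free energy.

How often such an estimate holds was counted on some computed cases of the class; for further cases it may hold less often.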